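`C=C[C:9]#[N+:8][O-:6].CC(=O)O[CH:4]=[C:5](C)C`

C9-C5 and O6-C4 are the two bonds to be made in `C=C[C:9]#[N+:8][O-:6].CC(=O)O[CH:4]=[C:5](C)C>>C=C[C:9]1=[N:8][O:6][C@@H:4](OC(C)=O)[C:5]1(C)C`, and none is to be broken.

As drawn, from left to right, this step is a 1,3-dipolar cycloaddition of a nitrile oxide to an alkene.

What are the two molecules on the left? The nitrile oxide carries a vinyl group on C9, and C9 is triple-bonded to N8. N8 bears a formal positive charge, and O6, bound to it, a formal negative charge. The other molecule is an enol acetate. Its C4 and C5 are joined by a double bond; C4 holds the acetate oxygen and one hydrogen, and C5 holds two methyl groups.

What stands on the right? There is one molecule, an isoxazoline, whose ring has five atoms: C9, N8, O6, C4 and C5.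

Which end of the nitrile oxide is joined to which alkene carbon? C9, its carbon end, is bound to C5, the carbon with the methyl groups. O6, its oxygen end, is bound to C4, the carbon with the acetate oxygen.

What has the drawing changed in the bonds already present? C5-C4 drops to a single bond. C9-N8, triple on the left, is a double bond on the right, and the formal charges on N8 and O6 are gone.

What has become of the two alkene carbons? C5 is a quaternary carbon, and C4 is a stereocentre, drawn with a single configuration.

In this class two molecules become one; energies, geometries and harmonic frequencies alike come from B3LYP-D3(BJ)/def2-SVP, gas phase; a reaction energy here is the product side's energy less the reactant side's, taken between the separate, relaxed molecules of the two sides; each species counts as an ideal gas at 1 atm, 298.15 K. The correction of this step is +18.9 kcal/mol: its reaction energy is -43.8 kcal/mol in electronic energy and -24.9 kcal/mol in free energy. The entropy term alone comes to +16.0 kcal/mol: the product is one molecule where two moved and turned freely, and that motion is now vibration; the rest of the correction, +2.9 kcal/mol, is zero-point energy and thermal enthalpy. Class aside, over 22,021 computed steps in which two molecules become one, none larger than 28 non-hydrogen atoms, the corrections centre on a median of +18.1 kcal/mol, with four in five between +16.1 kcal/mol and +19.7 kcal/mol; where no class is known, add 18.1 kcal/mol to the electronic reaction energy and keep a margin of 2.0 kcal/mol. The margin is too narrow for some kinds of joining, though, whose correction is only about 15 kcal/mol. In this class by itself 1,539 steps are counted: a median correction of +17.3 kcal/mol, with four in five from +15.4 kcal/mol to +18.5 kcal/mol; this step lies over that range. To estimate the reaction energy in free energy of a further step of this class, add 17.3 kcal/mol to its electronic reaction energy and allow 1.9 kcal/mol, as far as that range reaches from the median; both margins are on the correction between the two kinds of energy, neither on the level's own error. This step by the coarser rule: -25.7 kcal/mol, against -24.9 kcal/mol from the calculation, a gap of 0.8 kcal/mol, inside that rule's margin of 2.0 kcal/mol. With the class's median instead, -43.8 kcal/mol plus 17.3 kcal/mol makes -26.5 kcal/mol, 1.6 kcal/mol away from the computed -24.9 kcal/mol, inside the class's margin of 1.9 kcal/mol; on this step the rule by the count of molecules is the closer of the two; since the class's margin is the longer side of the class's range, a step beyond the end nearer the median can still lie inside that margin. With the geometries unchanged, a better level, ωB97M-V/def2-TZVP, gives this step an electronic reaction energy of -52.4 kcal/mol.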